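Notes to self, reading the drawing: in `O=[C:4]1[CH2:8]C(O)[CH2:7]1>>O=[C:4]=[CH:8][C@H](O)[CH3:7]` a ketone carbonyl sits on C4, and a carbon bearing a hydroxyl group sits next to both C7 and C8. The bonds that change in this step: a carbon-hydrogen bond forms, a carbon-carbon bond breaks, a carbon-hydrogen bond breaks and a carbon-carbon single bond becomes a double bond; the members of its class, steps that start from one molecule, drawn from two public data sets and recomputed here, share this pattern. In the steps of one class the same bonds change and the same ones share an atom; the members have at most 10 non-hydrogen atoms.

The reactant `O=[C:4]1[CH2:8]C(O)[CH2:7]1` is a hydroxycyclobutanone: its four-membered ring runs C4, C8, the carbinol carbon, C7 and back to C4. C7 and C8 are both methylene carbons flanking the carbonyl carbon, and H8 is one of the pair of hydrogens on C8. The carbinol carbon carries its hydroxyl group and one hydrogen. H8 moves across from C8 to C7: C8-H8 breaks and C7-H8 forms. C4-C7 breaks in the same step, and that opens the ring. C8-C4 rises to a double bond. At the saddle point the reacting atoms C4, C7, H8 and C8 form a ring of four atoms. The product `[CH3:7][C@@H](O)[CH:8]=[C:4]=O` is an open-chain ketene: C4 now bears two double bonds, one to its oxygen and one to C8, C8 bears a single hydrogen and the carbinol carbon, and C7 is a methyl group on the carbinol carbon.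

Counted from the minimum at the reactant end of the path: electronic energies, gas phase, geometries from B3LYP-D3(BJ)/def2-SVP throughout. This step's barrier reads 79.3 kcal/mol at B3LYP-D3(BJ)/def2-SVP and 81.6 kcal/mol at ωB97M-V/def2-TZVP, a move by +2.3 kcal/mol. The class's own record, 309 steps computed alike: a median move of +2.7 kcal/mol, eight of ten from +0.1 kcal/mol to +5.4 kcal/mol: this step lies inside that span. Take the barrier at B3LYP-D3(BJ)/def2-SVP of a next step computed alike and add the median of its class; the barrier at ωB97M-V/def2-TZVP should lie within 2.7 kcal/mol of that: eight of ten or more of the counted steps lay inside. Taken as it is, this step's barrier at B3LYP-D3(BJ)/def2-SVP misses the one at ωB97M-V/def2-TZVP by 2.3 kcal/mol; once the median is added the distance is 0.4 kcal/mol (the sum: 82.0 kcal/mol): within the allowance. This step belongs to the 309 steps counted.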